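In `C/[CH:5]=[CH:1]\[CH3:8].N[N:7]=[CH2:6]>>C[CH:5]([CH2:6][NH:7]N)[CH:1]=[CH2:8]`, the bonds to be made are C5-C6 and H8-N7, and the bond to be broken is C8-H8. Steps of two public data sets, computed anew, with the same pattern of forming, breaking and order-changing bonds between the same elements make up its class. The alkene is a butene. C5 and C1 are its two doubly bonded carbons, and each bears one hydrogen. C5 also bears a methyl group that takes no part in the bond changes, C1 bears the methyl carbon C8, and as drawn the two methyl groups stand cis across the double bond. H8 is one of the three hydrogens on C8. The partner is the hydrazone of formaldehyde. C6 is its methylene end, with two hydrogens, doubly bonded to N7. N7 bears an amino group through a nitrogen-nitrogen single bond, and that bond stays single in the product. No atom in any of the drawn structures carries a formal charge, and the two neutral molecules become one neutral molecule. The reacting atoms are C5, C1, C8 and H8 from the alkene and C6 and N7 from the hydrazone, and at the saddle point they form a ring of six atoms. C5-C6 links an alkene carbon to the methylene end of the hydrazone. H8 passes from C8 to N7, so C8-H8 breaks and H8-N7 forms. C1-C5 drops to a single bond, C8-C1 rises to a double bond, and C6-N7 drops to a single bond. In the product, C1 and C8 form a terminal vinyl group on C5. C5 now bears one hydrogen, the methyl group, the vinyl group and the methylene carbon C6, and these four different groups make it a stereocentre. N7 now bears C6, the former H8 and the amino group. Both barriers are electronic energies in the gas phase, counted from the separated molecules, on geometries from B3LYP-D3(BJ)/def2-SVP. At M06-2X/def2-TZVP this step's barrier is 35.2 kcal/mol, at ωB97M-V/def2-TZVP 37.1 kcal/mol: a move by +1.9 kcal/mol. That move has a median of +1.4 kcal/mol in its class (52 steps computed alike) and runs from +0.3 kcal/mol to +2.1 kcal/mol in eight of ten: this step lies inside that span. Add the class's median to a barrier at M06-2X/def2-TZVP: in eight of ten or more of these steps the sum lay within 1.1 kcal/mol of the barrier at ωB97M-V/def2-TZVP; on a next step of the class allow for as much. This step's own sum, 36.6 kcal/mol, misses its barrier at ωB97M-V/def2-TZVP by 0.5 kcal/mol: within the allowance; with nothing added the two barriers lie 1.9 kcal/mol apart; this step is itself among the 52 steps counted.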